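Look first at what sits on the reacting atoms. In `C/[N:8]=[C:3](C)/[C:1](C)=[C:4](\C)N` you have a chain of four reacting atoms: N8, C3, C1 and C4. N8 bears a methyl group, C3 and C1 each bear a methyl group, and C4 bears an amino group. Where is the one change? It sits on C4 itself, beside the amino group: a methyl group in `C/[N:8]=[C:3](C)/[C:1](C)=[C:4](\C)N`, a hydrogen in `C/[N:8]=[C:3](C)/[C:1](C)=[CH:4]/N`. C4 is an atom that gains a bond. C4-N8 forms, and the product `C[C:3]1=[C:1](C)[C:4](C)(N)[N:8]1C` is a four-membered ring. As drawn, C1-C4 drops to a single bond, C3-C1 rises to a double bond, and C3-N8 drops to a single bond. The whole step for the methyl member is `C/[N:8]=[C:3](C)/[C:1](C)=[C:4](\C)N>>C[N:8]1[C:3](C)=[C:1](C)[C:4]1(C)N`.

What would you expect of the extra methyl group? The forecaster reasoned that it would press on the closing ring and should add something to the barrier. Against that, the forecaster thought that the methyl reactant would itself be under pressure from its neighbouring groups, and that bending C4 out of the chain should take some of this away. The forecaster also pictured C4 with partial positive character at the transition state, which a methyl group should support better than a hydrogen. The forecaster concluded that the two helping effects would outweigh the first, so the methyl member should have the lower barrier, though it expected only a small gap.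

A word on conventions: unless something else is named, an energy here is an electronic energy at B3LYP-D3/TZVP in the gas phase, and a barrier is counted from the reactant as the data set optimised it on its own. The energies are the RGD1 data set's own, at B3LYP-D3/TZVP; the set assigned each saddle point to its reaction with a trained classifier and reports no path followed from any of them at a DFT level; bond orders and charges are ours, at B3LYP-D3(BJ)/def2-SVP on the data set's geometries. Which member, then? On the two barriers: the blind forecast that the methyl member would have the lower barrier holds: the barrier in electronic energy at B3LYP-D3/TZVP in the gas phase (above the reactant as the data set optimised it on its own) for the hydrogen member, 33.6 kcal/mol, is higher than that for the methyl member, 28.6 kcal/mol. As for the size of the difference, the blind forecast of 2.0 kcal/mol for the gap by which the methyl member would lie below the other, both barriers taken in electronic energy at B3LYP-D3/TZVP in the gas phase (above the reactant as the data set optimised it on its own), came out 3.0 kcal/mol too small. Put member against member, the barrier in electronic energy at B3LYP-D3/TZVP in the gas phase (above the reactant as the data set optimised it on its own) of the methyl member lies 5.0 kcal/mol below that of the hydrogen member.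

Now set the two transition states side by side, in each of which the reacting atoms form a ring of four atoms. Before any bond order or charge, note that charges are IAO charges and bond orders are Wiberg bond orders in the IAO basis, at B3LYP-D3(BJ)/def2-SVP on the data set's geometries. The changed group stands on C4. The bond to ask about is C4-N8. How far has it come? In the calculation, the share of its change in bond order that C4-N8 has made at the transition state of the methyl member, 40%, is smaller than that at the transition state of the hydrogen member, 46%. On position, the transition state is central in both members. What charge sits on the substituted carbon? Here the charge on C4 at the transition state of the methyl member, 0.26 e, is more positive than that at the transition state of the hydrogen member, 0.10 e. At the other terminus of the new bond, the charge on N8 at the transition state of the hydrogen member, -0.35 e, and that at the transition state of the methyl member, -0.37 e, are about the same. And what of the product side? There the reaction energy in electronic energy at B3LYP-D3/TZVP in the gas phase (between the molecules of the two sides, each as the data set optimised it on its own) for the hydrogen member, 19.0 kcal/mol, is higher than that for the methyl member, 14.2 kcal/mol.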